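In `CC(C)O[C:4](=[CH2:3])[CH2:2][S@@:8](C)=[O:6]>>CC(C)O[C:4]([CH2:3][O:6][S:8]C)=[CH2:2]`, C3-O6 forms and C2-S8 breaks. The starting material is a sulfoxide and an enol ether in one small molecule, with one methylene carbon between the two functions. Sulfur, S8, is a stereocentre as drawn: it carries a methyl group, the oxygen O6 and the methylene carbon C2. C2 bears two hydrogens and is joined to C4, the middle carbon of the three-carbon allyl unit. C4 carries the isopropoxy group, through its oxygen, and a double bond out to C3, a plain methylene end with two hydrogens. The reacting atoms C2, C4, C3, O6 and S8 form a ring of five atoms at the transition state. In the same step C4-C2 rises to a double bond, C3-C4 drops to a single bond and S8-O6 drops to a single bond. The product is an allyl sulfenate ester: O6 links C3 to S8, and C2 is the new methylene end of the double bond.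

32 reactions that we have computed ourselves make up a card (the numbers of one class's reactions, counted together) of this reaction's class: each is, as drawn, a [2,3]-sigmatropic rearrangement of an allylic sulfoxide or selenoxide (the Mislow-Evans type); without exception they start from allyl methyl sulfoxide, an allyl methyl sulfoxide with a group on the middle carbon, an (E) group on the far end carbon or two methyl groups on the far end carbon of the allyl part, or a sulfoxide with an unsubstituted allyl group and a carbon group other than methyl on sulfur; their size: 6 to 11 non-hydrogen atoms in all. At ωB97M-V/def2-TZVP//B3LYP-D3(BJ)/def2-SVP in the gas phase, all energies are electronic; a barrier counts from the minimum at the reactant end of the path. From 23.8 kcal/mol to 28.6 kcal/mol run the middle eight tenths of the card's barriers; the median of all is 25.6 kcal/mol. How far the median of the others carries as an estimate, the members show: left out in turn and given it, they are missed by 1.6 kcal/mol on the mean; for 75% of them it lies within two kcal/mol. Left out in its turn, this reaction is given 25.6 kcal/mol. For this reaction the calculation gives a barrier of 32.2 kcal/mol. This barrier lies over the upper end of the span in which eight of ten of the card's barriers lie. The estimate is 6.6 kcal/mol too low; this miss is larger than the card's mean error, 1.6 kcal/mol. At the saddle point, C3-O6 measures 2.02 Å to 2.12 Å in eight of ten of the card's reactions, 2.07 Å by the card's estimate and 2.07 Å in the calculation; C2-S8 measures 2.42 Å to 2.54 Å in eight of ten of the card's reactions, 2.48 Å by the card's estimate and 2.58 Å in the calculation.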